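The bonds to be made and broken are read from `C1CO[B:5]([C@H:3]2[CH:1]=[CH:6][C:8](C3CC3)=[CH:4]2)O1>>C1CO[B:5]([C@H:1]2[CH:6]=[C:8](C3CC3)[CH:4]=[CH:3]2)O1`: B5-C1 forms and B5-C3 breaks. Boron carries a five-membered ring closed by two oxygens and a two-carbon bridge, and it passes from C3 to C1, its neighbour in the ring of five carbons. A three-membered ring stands on C8 on both sides.

What happens to the other bonds of the carbon ring? As drawn, C1-C6 and C8-C4 drop to single bonds, while C3-C4 and C6-C8 rise to double bonds. As drawn, from left to right, this step is a [1,5]-sigmatropic shift of a boryl group around a cyclopentadiene ring. The two sides of this step are mirror images of one molecule, which a drawing without stereo marks does not show: the step is degenerate.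

The saddle point and the minima on both sides were optimised at B3LYP-D3(BJ)/def2-SVP, and each other level here is a single point on those structures. How high is the barrier at the geometry's own level? What do the two other levels give for this saddle point? And how far does each of their barriers stand from the first?

Start with the geometry's own level. Energies are given in electronic energy at B3LYP-D3(BJ)/def2-SVP in the gas phase and a barrier is counted from the reactant at its lowest located minimum, unless something else is named. For this shift the calculation finds a 13.7 kcal/mol barrier at B3LYP-D3(BJ)/def2-SVP in the gas phase, in electronic energy, above the reactant at its lowest located minimum.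

Now the two single-point levels, one functional after the other. The first returns a 12.9 kcal/mol barrier at M06-2X/def2-TZVP//B3LYP-D3(BJ)/def2-SVP in the gas phase, in electronic energy, above the reactant at its lowest located minimum. The second returns an 11.9 kcal/mol barrier at PBE0-D3(BJ)/def2-TZVP//B3LYP-D3(BJ)/def2-SVP in the gas phase, in electronic energy, above the reactant at its lowest located minimum.

What separates the two ends of the step? Between them the calculation has a reaction energy of 0.0 kcal/mol at B3LYP-D3(BJ)/def2-SVP in the gas phase, in electronic energy, between the reactant and the product, each at its lowest located minimum. The first single-point level brings a reaction energy of 0.0 kcal/mol at M06-2X/def2-TZVP//B3LYP-D3(BJ)/def2-SVP in the gas phase, in electronic energy, between the reactant and the product, each at its lowest located minimum. The second brings a reaction energy of 0.0 kcal/mol at PBE0-D3(BJ)/def2-TZVP//B3LYP-D3(BJ)/def2-SVP in the gas phase, in electronic energy, between the reactant and the product, each at its lowest located minimum.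

How far, then, does each single-point barrier stand from the barrier at the geometry's own level? For the first of the two, in electronic energy in the gas phase, the change from B3LYP-D3(BJ)/def2-SVP to M06-2X/def2-TZVP//B3LYP-D3(BJ)/def2-SVP moves the barrier, counted from the reactant at its lowest located minimum, by 0.8 kcal/mol: the two values count as about the same. For the second, in electronic energy in the gas phase, the change from B3LYP-D3(BJ)/def2-SVP to PBE0-D3(BJ)/def2-TZVP//B3LYP-D3(BJ)/def2-SVP lowers the barrier, counted from the reactant at its lowest located minimum, by 1.8 kcal/mol.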